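`C[N-:4][N+:7]#[C:5]C(F)(F)F.C[C:3](C)=[N:2]CC#N`

Two bonds have to be made, C5-N2 and N4-C3, and no bond has to break outright: `C[N-:4][N+:7]#[C:5]C(F)(F)F.C[C:3](C)=[N:2]CC#N>>C[N:4]1[N:7]=[C:5](C(F)(F)F)[N:2](CC#N)[C:3]1(C)C`. The step drawn here, read from left to right, is a 1,3-dipolar cycloaddition of a nitrile imine to an imine. Partner A is `C[N-:4][N+:7]#[C:5]C(F)(F)F`, which bears N4, C5 and N7, and partner B is `C[C:3](C)=[N:2]CC#N`, which bears N2 and C3. N2-C3 is drawn double in partner B and drops to a single bond in the product. C5-N7 is drawn triple in partner A and double in the product, and the product is a five-membered ring. C5 carries the trifluoromethyl group and N4 a methyl group. C3 carries two methyl groups, and N2 bears a methylene end with the cyano group on it.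

How long are the two forming bonds at the transition state? The optimised structure has C5-N2 at 2.07 Å and N4-C3 at 2.97 Å at the transition state. Bond orders are Wiberg bond orders in the IAO basis and charges are IAO charges, at B3LYP-D3(BJ)/def2-SVP. Which of the two has come further, and by what margin? The bond order of C5-N2 at the transition state, 0.29, is larger than that of N4-C3, 0.05, and at the transition state, C5-N2 is further along than N4-C3. In terms of progress, C5-N2 has made 25% of its change in bond order at the transition state, while N4-C3 has made 5% of its change in bond order. The bonds drawn to change inside the partners stand at a bond order of 1.89 for C5-N7 and a bond order of 1.74 for N2-C3, while N4-N7, drawn single in both partner A and the product, stands at a bond order of 1.56. Where on the path does this point lie? On average the two forming bonds stand at 15% of their change in bond order, and the transition state is early.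

Which partner gives electrons? Partner B has given up 0.16 e of charge at the transition state, and partner A has taken up 0.16 e of charge at the transition state. At the attacking nitrogen, N2 carries -0.31 e on N2 at the reactant end of the path and -0.23 e on N2 at the transition state. The frontier orbitals give a view of the same question: the gap from the HOMO of partner A to the LUMO of partner B at B3LYP-D3(BJ)/def2-SVP, 6.4 eV, is larger than the gap from the HOMO of partner B to the LUMO of partner A at B3LYP-D3(BJ)/def2-SVP, 5.7 eV.

What remains is the energy. Barriers are counted from the complex of the two partners; unless something else is named they are given in electronic energy, in the gas phase, at ωB97M-V/def2-TZVP//B3LYP-D3(BJ)/def2-SVP. What does it cost to bend each partner into shape? The electronic distortion energy of partner A at B3LYP-D3(BJ)/def2-SVP in the gas phase, 10.7 kcal/mol, is larger than that of partner B, 0.6 kcal/mol. Against this cost stands an electronic interaction energy of -17.4 kcal/mol between the two distorted partners at the transition state at B3LYP-D3(BJ)/def2-SVP in the gas phase. How high is the step? The calculation gives a barrier of 6.9 kcal/mol in electronic energy above the complex of the two partners at ωB97M-V/def2-TZVP//B3LYP-D3(BJ)/def2-SVP in the gas phase. For the end of the step, it finds a -57.5 kcal/mol reaction energy in electronic energy between the minima at the two ends of the path at ωB97M-V/def2-TZVP//B3LYP-D3(BJ)/def2-SVP in the gas phase.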